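`c1ccc([C:1]#[N+:7][N-:5][C:2](c2cccnc2)=[CH2:6])cc1>>c1ccc([C:1]2=[N:7][N:5]=[C:2](c3cccnc3)[CH2:6]2)cc1`

`C[C:2](=[CH2:6])[N-:5][N+:7]#[C:1]c1ccccc1>>C[C:2]1=[N:5][N:7]=[C:1](c2ccccc2)[CH2:6]1`

As drawn, from left to right, either reaction is a 1,5-electrocyclisation of an N-vinyl nitrile imine.

In both reactions the reacting chain is the same, five atoms long: C1, N7, N5, C2, C6. C1 carries a phenyl group and is triply bonded to N7, which bears a formal positive charge. N5, the next atom, bears a formal negative charge and links the nitrile imine unit to the vinyl unit, in which C2 is doubly bonded to the methylene end C6. The two ends of this chain join: C1-C6 forms, the one new bond of the step, and no bond breaks. C2-C6 drops to a single bond, N5-C2 rises to a double bond, and C1-N7, triple in the reactant, is double in the product. The drawn products carry no formal charges. The one group that is changed stands on C2. In the 3-pyridyl member it is a six-membered ring holding one nitrogen atom, joined to C2 through the ring carbon two atoms away from that nitrogen; in the methyl member it is a methyl group. C2 forms no new bond; it is directly bonded to C6, an end of the new bond, and it takes part in both N5-C2 and C2-C6. Each product is a neutral five-membered ring with two adjacent nitrogen atoms. In that ring, C6 is the methylene carbon between C1 and C2, and the phenyl group on C1 and the varied group on C2 stay on their atoms.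

For either member a barrier is the height above the reactant at its lowest located minimum; gaps of 1.0 kcal/mol or less are left uncalled; all barriers here are electronic energies from one level, B3LYP-D3(BJ)/def2-SVP; no structure is optimised anew in the solvent model: the geometries are the gas-phase ones.

In the gas phase the barrier is 16.0 kcal/mol for the 3-pyridyl member and 17.1 kcal/mol for the methyl member, a gap of 1.1 kcal/mol with the 3-pyridyl member as the lower.

In a conductor-like polarizable continuum model of acetonitrile the calculation gives 16.1 kcal/mol for the 3-pyridyl member and 16.5 kcal/mol for the methyl member; with 0.4 kcal/mol between the two, the barriers are too close to call.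

Going from the gas phase to the conductor-like model of acetonitrile, the barrier of the 3-pyridyl member moves by +0.1 kcal/mol, that of the methyl member by -0.6 kcal/mol; the gap between the two, counted as the methyl member's barrier less the 3-pyridyl member's, changes from +1.1 kcal/mol to +0.4 kcal/mol, by 0.7 kcal/mol.

Taking the counted pairs of the class together, 86 pairs of 59 reactions, 0.5 kcal/mol is the median size of a barrier's move and 0.4 kcal/mol that of a gap's; eight of ten gaps move by 0.7 kcal/mol or less; where the gap is called in the gas phase, in 41 pairs, the order holds in the conductor-like model of acetonitrile in 29, turns in none and is too close to call in 12; the count takes in this pair too.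

If a further pair of this class is in question, the estimate of the gap in the conductor-like model of acetonitrile is the gap in the gas phase, to within 0.7 kcal/mol in eight cases of ten; the barriers themselves move somewhat further: 0.5 kcal/mol in the median against 0.4 kcal/mol, less than twice as far; none of these numbers says how accurate the continuum model is.

The gap of this pair moves by 0.7 kcal/mol, which lies within the 0.7 kcal/mol that covers eight cases of ten; and the order that is called in the gas phase cannot be called in the conductor-like model of acetonitrile.

How often such an estimate holds was counted on some computed cases of the class; for further cases it may hold less often.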